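Notes to self on a pair of hydrogen transfers. Both members use the same acceptor, `C/[CH:4]=[CH:5]\N`, whose amino group sits on C5 and whose methyl group sits on C4. The donor is `CO` in the hydrogen member and `NCO` in the amino member. The labelled scheme for the parent is `[OH:3][CH3:1].C/[CH:4]=[CH:5]\N>>[O:3]=[CH2:1].C[CH2:4][CH2:5]N`. As drawn, C1-H1 breaks and O3-H3 breaks, while H1-C5 forms and H3-C4 forms. The reacting atoms form a ring of six atoms at the transition state. The one change sits directly on C1, an atom that gives up a bond to hydrogen: a hydrogen there is swapped for an amino group.

What would one expect from the structures alone? The forecaster reasoned that C1 should take on positive character as H1 leaves with its electron pair. It reasoned that a nitrogen lone pair attached to C1 would stabilise that charge. The forecaster argued that the product side would point the same way, since the amino member should end in a strongly stabilised carbonyl compound. The forecaster expected the amino member to have the clearly lower barrier.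

A convention to fix before any energies: barriers are counted from the complex of the two partners; unless something else is named they are given in electronic energy, in the gas phase, at ωB97M-V/def2-TZVP//B3LYP-D3(BJ)/def2-SVP. On the ordering, the blind forecast that the amino member would have the lower barrier holds: the barrier in electronic energy above the complex of the two partners at ωB97M-V/def2-TZVP//B3LYP-D3(BJ)/def2-SVP in the gas phase for the hydrogen member, 43.9 kcal/mol, is higher than that for the amino member, 42.3 kcal/mol. The pair side by side: the barrier in electronic energy above the complex of the two partners at ωB97M-V/def2-TZVP//B3LYP-D3(BJ)/def2-SVP in the gas phase of the amino member lies 1.6 kcal/mol below that of the hydrogen member. The blind forecast of 6.0 kcal/mol for the gap by which the amino member would lie below the other, both barriers taken in electronic energy above the complex of the two partners at ωB97M-V/def2-TZVP//B3LYP-D3(BJ)/def2-SVP in the gas phase, came out 4.4 kcal/mol too large.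

Now the two transition states, bond by bond. For later reference, bond orders are Wiberg bond orders in the IAO basis, at B3LYP-D3(BJ)/def2-SVP. The group stands on C1. The bond to ask about at that atom is C1-H1, and in the calculation at the transition state of the hydrogen member, C1-H1 is less advanced than O3-H3. Turning to the amino member, O3-H3 is further along than C1-H1 at the transition state of the amino member. On the acceptor side, at the transition state of the hydrogen member, H3-C4 is further along than H1-C5, and H3-C4 is further along than H1-C5 at the transition state of the amino member. The optimised structures have 1.56 Å for H1-C5 and 1.22 Å for H3-C4 and 1.24 Å for C1-H1 and 1.41 Å for O3-H3 at the transition state of the hydrogen member. The other saddle point shows 1.58 Å for H1-C5 and 1.24 Å for H3-C4 and 1.22 Å for C1-H1 and 1.38 Å for O3-H3 at the transition state of the amino member. Across the pair, the two members are about the same in the H1-C5 distance, the H3-C4 distance, the C1-H1 distance, the share of its change in bond order that H1-C5 has made, the share of its change in bond order that H3-C4 has made, the share of its change in bond order that C1-H1 has made and the share of its change in bond order that O3-H3 has made, all at the transition state. As to position on the path, the transition state is central in both members. The end points of the step remain, and there the reaction energy in electronic energy between the minima at the two ends of the path at ωB97M-V/def2-TZVP//B3LYP-D3(BJ)/def2-SVP in the gas phase for the amino member, -19.5 kcal/mol, is lower than that for the hydrogen member, 1.8 kcal/mol.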